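The 2-methoxyphenyl member: `C[CH2:7][OH:8].COc1ccccc1[C:5](C(F)(F)F)=[O:4]>>C[CH:7]=[O:8].COc1ccccc1[C@@H:5](C(F)(F)F)[OH:4]`. The 1,3-dioxolan-2-yl member: `C[CH2:7][OH:8].FC(F)(F)[C:5](C1OCCO1)=[O:4]>>C[CH:7]=[O:8].FC(F)(F)[C@H:5](C1OCCO1)[OH:4]`. Taken from left to right as drawn, each of the two reactions is an uncatalysed transfer of two hydrogens from an alcohol to a carbonyl group.

The single change between the two structures lies on C5: the 2-methoxyphenyl member carries a 2-methoxyphenyl group there, and the 1,3-dioxolan-2-yl member carries a 1,3-dioxolan-2-yl group. The left-hand side of each reaction holds two molecules: ethanol, with C7 as the carbon bearing O8, and a ketone, whose carbonyl carbon C5 bears that group and a trifluoromethyl group, with O4 as the carbonyl oxygen. The right-hand side holds acetaldehyde and a secondary alcohol. The drawn changes are the same in both members. Two bonds are new on the right-hand side, H7-C5 and H8-O4. Two bonds of the left-hand side are gone, H7-C7 and O8-H8, both from the ethanol. C5-O4 drops to a single bond, and C7-O8 rises to a double bond. The changed group is bonded directly to C5, an atom whose bonds change, on both sides of each reaction. In the 2-methoxyphenyl member a ring carbon makes that bond, and the methoxy group stands on the adjacent ring carbon. In the 1,3-dioxolan-2-yl member the ring carbon between the two ring oxygens makes it. On the right-hand side the group stands in the secondary alcohol.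

Neither the level nor the medium changes: each number is a reaction energy at B3LYP-D3(BJ)/def2-SVP in the gas phase; one definition serves both members: right-hand side less left-hand side, taken between the separate, relaxed molecules of the two sides; structures are not part of the comparison: reactants and products are those of B3LYP-D3(BJ)/def2-SVP, and so are the harmonic frequencies; a difference of 1.0 kcal/mol or less is too close to call; above that, the lower reaction energy is the more negative or less positive one; in the zero-point-corrected energy each molecule's electronic energy is raised by the zero-point energy of its harmonic vibrations. The 2-methoxyphenyl member's reaction energy in electronic energy amounts to -6.6 kcal/mol, the 1,3-dioxolan-2-yl member's to -12.5 kcal/mol; the 1,3-dioxolan-2-yl member's reaction energy is the lower of the two, by 5.9 kcal/mol. In the zero-point-corrected energy the reaction energy of the 2-methoxyphenyl member is -7.0 kcal/mol and that of the 1,3-dioxolan-2-yl member -12.8 kcal/mol: a difference of 5.8 kcal/mol, and the 1,3-dioxolan-2-yl member lies lower. Run the 1,3-dioxolan-2-yl member's reaction forwards and the 2-methoxyphenyl member's backwards, on paper: the energy of that exchange is the 1,3-dioxolan-2-yl member's reaction energy less the 2-methoxyphenyl member's. The 2-methoxyphenyl member's reaction energy shifts by -0.4 kcal/mol between electronic energy and the zero-point-corrected energy; the 1,3-dioxolan-2-yl member's shifts by -0.3 kcal/mol; that takes the difference from -5.9 kcal/mol to -5.8 kcal/mol: a change of 0.1 kcal/mol. For 250 counted pairs from 224 reactions of the class, a pair's difference changes by a median of 0.2 kcal/mol, against 0.3 kcal/mol for a reaction energy alone, both as sizes; in eight pairs out of ten the change is 0.4 kcal/mol or less; 160 pairs can be ranked in electronic energy, and in the zero-point-corrected energy the ranking is unchanged in 151, reversed in none and lost, as too close, in 9; this pair is one of the pairs counted for the class. For one more pair from the class, the difference in the zero-point-corrected energy can be put equal to the one in electronic energy, a rule that is off by 0.4 kcal/mol or less eight times out of ten; the lower member stays the lower in 151 of 160 pairs that can be ranked; for a single reaction energy the median shift is 0.3 kcal/mol: above a difference's 0.2 kcal/mol, yet under twice that; agreement between the two settings is counted; the accuracy of the harmonic treatment is a separate matter. For this pair the rule is off by 0.1 kcal/mol, a miss within the 0.4 kcal/mol that covers eight pairs in ten; and the 1,3-dioxolan-2-yl member keeps the lower reaction energy from electronic energy to the zero-point-corrected energy.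

How often such an estimate holds was counted on some computed cases of the class; for further cases it may hold less often.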